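`C[C:7]#[N+:5][CH-:9]/[CH:10]=[C:8](/[N+](=O)[O-])[CH3:6]`

H6-C7 has to form and H6-C6 has to break in `C[C:7]#[N+:5][CH-:9]/[CH:10]=[C:8](/[N+](=O)[O-])[CH3:6]>>C/[CH:7]=[N:5]/[CH:9]=[CH:10]\[C:8]([N+](=O)[O-])=[CH2:6]`. The step drawn here, read from left to right, is a [1,6] shift of hydrogen from a methyl group, cis to the dipole on the far carbon of the vinyl group, to the nitrile carbon of a C-vinyl nitrile ylide, giving a 2-azatriene. H6 starts on C6, the methyl carbon attached to C8, and C8 also bears the nitro group. From C8 the chain runs through C10, C9 and N5 to C7, which carries the other methyl group. In the drawn product, C6-C8 rises to a double bond, C8-C10 drops to a single bond and C10-C9 rises to a double bond, while N5-C7, drawn triple in the reactant, is drawn double. How long are the bonds to H6 at the saddle point, how far has each changed, and what happens meanwhile along the chain?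

By bond order is meant the Wiberg bond order in the IAO basis, by charge the IAO charge, at B3LYP-D3(BJ)/def2-SVP. Of the two bonds to H6, the breaking one begins with H6-C6 measuring 1.10 Å at the reactant end of the path, and the forming one ends with H6-C7 measuring 1.11 Å at the product end of the path. The optimised saddle point has 1.41 Å for H6-C7 and 1.30 Å for H6-C6 at the transition state, and its motion across the barrier appears as a single imaginary frequency of 1044i cm-1. In bond order, this structure has a bond order of 0.40 for H6-C7 at the transition state and a bond order of 0.53 for H6-C6. H6-C7 has covered 43% of the way to its product bond order, and H6-C6 has covered 44% of the way to its product bond order. Which of the two has come further? At the transition state, H6-C6 and H6-C7 are about equally far along, with a synchronicity of 0.99 at the transition state. Along the chain, the same structure shows a bond order of 1.25 for C6-C8 at the transition state, a bond order of 1.43 for C8-C10 and a bond order of 1.38 for C10-C9. What charge does the migrating hydrogen carry? H6 bears a charge of 0.15 e on H6 at the reactant end of the path and a charge of 0.12 e on H6 at the transition state. Where does this point lie between reactant and product? The transition state is central, and the path has a single stage.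

How high is the climb to this point? For the energies from here on, unless the sentence names something else, read every energy as electronic energy at ωB97M-V/def2-TZVP on geometries from B3LYP-D3(BJ)/def2-SVP in the gas phase and every barrier as measured from the minimum at the reactant end of the path. The calculation gives a barrier of 13.6 kcal/mol above the minimum at the reactant end of the path, in electronic energy at ωB97M-V/def2-TZVP//B3LYP-D3(BJ)/def2-SVP in the gas phase. What does a surrounding continuum do to the climb? The barrier, counted from the minimum at the reactant end of the path, rises by 1.4 kcal/mol on the way from the gas phase into the SMD (solvation model based on density) continuum model of toluene, at B3LYP-D3(BJ)/def2-SVP, in electronic energy. Likewise, the barrier, counted from the minimum at the reactant end of the path, rises by 2.2 kcal/mol on the way from the gas phase into the SMD (solvation model based on density) continuum model of acetonitrile, at B3LYP-D3(BJ)/def2-SVP, in electronic energy. Where does the step end? The path closes with a reaction energy that comes to -24.2 kcal/mol between the minima at the two ends of the path, in electronic energy at ωB97M-V/def2-TZVP//B3LYP-D3(BJ)/def2-SVP in the gas phase.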